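A carbonyl group and a substituted thiophene sit on the reacting atoms of `O=[c:5]1[o:4][c:6](-c2ccc(Cc3ccccc3)s2)[n:2][s:7]1>>O=[C:5]=[O:4].c1ccc(Cc2ccc([C:6]#[N+:2][S-:7])s2)cc1`: C5 carries the carbonyl oxygen, and C6 carries the thiophene ring. The thiophene joins C6 through a carbon next to its sulfur, and the other carbon next to that sulfur bears a benzyl group. The ring that holds C5 and C6 has five members: C5, O4, C6, N2 and S7, with S7 closing back onto C5.

The step drawn here, read from left to right, is a loss of carbon dioxide from a 1,3,4-oxathiazol-2-one to a nitrile sulfide.

What stands on each side? The reactant `O=[c:5]1[o:4][c:6](-c2ccc(Cc3ccccc3)s2)[n:2][s:7]1` is the one molecule on the left. On the right stand carbon dioxide `O=[C:5]=[O:4]`, made up of C5, its carbonyl oxygen and O4, and the nitrile sulfide `[S-:7][N+:2]#[C:6]c1ccc(Cc2ccccc2)s1`, a chain of C6, N2 and S7 attached to the thiophene.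

Which bonds are gone, and which are new? C6-O4 breaks, and S7-C5 breaks. These two cuts part the ring into two molecules. No pair of atoms is newly joined on the product side.

What becomes of the bonds between atoms that stay partners? C5-O4, a single bond in the ring, rises to a double bond in carbon dioxide. C6-N2, drawn double in the ring, is drawn triple in the nitrile sulfide.

Where do the formal charges lie? The nitrile sulfide is drawn with a positive charge on N2 and a negative charge on S7, the end atom of the chain.

All energies are electronic energies in the gas phase; the geometries come from B3LYP-D3(BJ)/def2-SVP and stay the same at both levels; each reaction energy is taken between the separate, relaxed molecules of the two sides. At M06-2X/def2-TZVP this step's reaction energy is 16.9 kcal/mol; at ωB97M-V/def2-TZVP it is 21.9 kcal/mol; the shift is +5.0 kcal/mol. Among the 261 steps counted for this class, the shift has its median at +4.7 kcal/mol; +4.4 kcal/mol to +5.0 kcal/mol holds eight of ten; this step, one of those counted, lies at the upper end of that span. Given a further step of the class, the class's rule gives its reaction energy at ωB97M-V/def2-TZVP as the one at M06-2X/def2-TZVP plus 4.7 kcal/mol, give or take 0.3 kcal/mol (how far the span above reaches from its median); the margin tells how well the one level can stand in for the other in this class, not how accurate either is. For this step the rule yields 16.9 kcal/mol plus 4.7 kcal/mol, that is 21.6 kcal/mol, against 21.9 kcal/mol at ωB97M-V/def2-TZVP; 0.3 kcal/mol apart, inside the margin.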